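The step under discussion is drawn as `CC[C:9](=O)[N:3](C)/[CH:8]=[N:6]/c1ccccc1Cl>>CC[C:9](=O)[N:6](c1ccccc1Cl)/[CH:8]=[N:3]/C`. In the reactant, the carbonyl carbon C9 carries an ethyl group and is bonded to N3. That same nitrogen bears a methyl group and is joined by a single bond to C8, a carbon with one hydrogen. C8 is doubly bonded to N6, and N6 bears a phenyl ring with a chlorine on the ring carbon next to the point of attachment. The two nitrogens differ in their substituents: a methyl group on one, the chlorinated ring on the other. As drawn, from left to right, this step is a 1,3-shift of an acyl group between the two nitrogens of an amidine. C9-N6 forms and C9-N3 breaks in the same step. N3-C8 rises to a double bond, and C8-N6 drops to a single bond. In the product the acyl group stands on N6 beside the chlorinated ring, and N3, with its methyl group, is the doubly bonded nitrogen.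

The saddle point of this step and the minima on both sides were optimised at B3LYP-D3(BJ)/def2-SVP; every other level discussed here enters as a single point on those structures. What does it cost to carry the acyl group from one nitrogen to the other? How far does that figure differ from level to level, and what does the reaction energy come to at each? Both questions need a calculation, and each number belongs to the level named with it.

The setting, unless another is named: electronic energy, B3LYP-D3(BJ)/def2-SVP, the gas phase, with a barrier measured from the reactant at its lowest located minimum. For this step the calculation gives a 38.2 kcal/mol barrier at B3LYP-D3(BJ)/def2-SVP in the gas phase, in electronic energy, above the reactant at its lowest located minimum. The same structures yield a 4.1 kcal/mol reaction energy at B3LYP-D3(BJ)/def2-SVP in the gas phase, in electronic energy, between the reactant and the product, each at its lowest located minimum.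

Now the single points, one functional after another. The first of these returns a 39.2 kcal/mol barrier at ωB97X-D/def2-SVP//B3LYP-D3(BJ)/def2-SVP in the gas phase, in electronic energy, above the reactant at its lowest located minimum. For the two ends of the step it has a 3.5 kcal/mol reaction energy at ωB97X-D/def2-SVP//B3LYP-D3(BJ)/def2-SVP in the gas phase, in electronic energy, between the reactant and the product, each at its lowest located minimum. Going from B3LYP-D3(BJ)/def2-SVP to ωB97X-D/def2-SVP//B3LYP-D3(BJ)/def2-SVP, in electronic energy in the gas phase, moves the barrier, counted from the reactant at its lowest located minimum, by 1.0 kcal/mol: the two values count as about the same.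

With another basis set, the computed figure is a 39.0 kcal/mol barrier at ωB97X-D/6-311+G(d,p)//B3LYP-D3(BJ)/def2-SVP in the gas phase, in electronic energy, above the reactant at its lowest located minimum. The ends of the step then stand at a 3.0 kcal/mol reaction energy at ωB97X-D/6-311+G(d,p)//B3LYP-D3(BJ)/def2-SVP in the gas phase, in electronic energy, between the reactant and the product, each at its lowest located minimum. Going from B3LYP-D3(BJ)/def2-SVP to ωB97X-D/6-311+G(d,p)//B3LYP-D3(BJ)/def2-SVP, in electronic energy in the gas phase, moves the barrier, counted from the reactant at its lowest located minimum, by 0.8 kcal/mol: the two values count as about the same.

A further functional enters with a 39.9 kcal/mol barrier at ωB97M-V/def2-TZVP//B3LYP-D3(BJ)/def2-SVP in the gas phase, in electronic energy, above the reactant at its lowest located minimum. Its single points on the two minima give a 3.0 kcal/mol reaction energy at ωB97M-V/def2-TZVP//B3LYP-D3(BJ)/def2-SVP in the gas phase, in electronic energy, between the reactant and the product, each at its lowest located minimum. Going from B3LYP-D3(BJ)/def2-SVP to ωB97M-V/def2-TZVP//B3LYP-D3(BJ)/def2-SVP, in electronic energy in the gas phase, raises the barrier, counted from the reactant at its lowest located minimum, by 1.7 kcal/mol.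

The remaining level provides a 41.9 kcal/mol barrier at M06-2X/def2-TZVP//B3LYP-D3(BJ)/def2-SVP in the gas phase, in electronic energy, above the reactant at its lowest located minimum. For reactant and product it has a 4.4 kcal/mol reaction energy at M06-2X/def2-TZVP//B3LYP-D3(BJ)/def2-SVP in the gas phase, in electronic energy, between the reactant and the product, each at its lowest located minimum. Going from B3LYP-D3(BJ)/def2-SVP to M06-2X/def2-TZVP//B3LYP-D3(BJ)/def2-SVP, in electronic energy in the gas phase, raises the barrier, counted from the reactant at its lowest located minimum, by 3.7 kcal/mol.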